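`COC(OC)/[CH:6]=[CH:4]/[CH2:8][Si:2](F)(F)F>>COC(OC)[C@H:6]([CH:4]=[CH2:8])[Si:2](F)(F)F`

`F[Si:2](F)(F)[CH2:8]/[CH:4]=[CH:6]/c1cccnc1>>F[Si:2](F)(F)[C@@H:6](c1cccnc1)[CH:4]=[CH2:8]`

Taken from left to right as drawn, the one reaction is a 1,3-silyl shift of an allylsilane and so is the other.

Both reactions share a chain of three carbons, C8, C4 and C6, and a trifluorosilyl group with its silicon atom Si2. On the left-hand side of each, Si2 is bonded to the methylene carbon C8, and the double bond joins C4 and C6. On the right-hand side, Si2 is bonded to C6, which now carries one hydrogen, and C8 is the terminal methylene carbon of a vinyl group. The Si2-C6 bond forms and the Si2-C8 bond breaks. C8-C4 rises to a double bond, and C4-C6 drops to a single bond. The one group that is changed stands on C6. In the dimethoxymethyl member it is a carbon bearing two methoxy groups and one hydrogen; in the 3-pyridyl member it is a pyridine ring, attached through a ring carbon that lies two bonds from the ring nitrogen. On both sides, this group is therefore on an atom whose bonds change. On the left-hand side, its carbon C6 is an alkene carbon three bonds from Si2; on the right-hand side, C6 bears Si2 directly.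

Lower means further towards the negative; at 1.0 kcal/mol or less apart, two reaction energies are too close to call; either member's reaction energy is a difference between the reactant and the product, each at its lowest located minimum: right-hand side less left-hand side; the four reaction energies are electronic energies, computed at B3LYP-D3(BJ)/def2-SVP; the four numbers rest on the structures optimised in the gas phase.

For the reaction energy in the gas phase the calculation returns 1.4 kcal/mol for the dimethoxymethyl member and 6.0 kcal/mol for the 3-pyridyl member, so that the dimethoxymethyl member lies 4.6 kcal/mol lower.

The reaction energies in a conductor-like polarizable continuum model of acetonitrile are 2.0 kcal/mol (the dimethoxymethyl member) and 6.9 kcal/mol (the 3-pyridyl member): the dimethoxymethyl member is lower in reaction energy by 4.9 kcal/mol.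

The difference, the 3-pyridyl member's reaction energy less the dimethoxymethyl member's, is itself a reaction energy: that of a formal exchange, the 3-pyridyl member's reaction run forwards and the dimethoxymethyl member's run backwards.

The dimethoxymethyl member's reaction energy shifts by +0.6 kcal/mol between the gas phase and the conductor-like model of acetonitrile; the 3-pyridyl member's shifts by +0.9 kcal/mol: the difference goes from +4.6 kcal/mol to +4.9 kcal/mol, a change of 0.3 kcal/mol.

Within the class (241 counted pairs from 183 reactions), this change of medium shifts a reaction energy by 0.1 kcal/mol and the difference within a pair by 0.2 kcal/mol, median sizes; in eight pairs out of ten the difference changes by at most 0.5 kcal/mol; ranking is possible in the gas phase for 133 pairs: in the conductor-like model of acetonitrile the ranking comes out the same in 122, opposite in none, too close to call in 11; this pair was itself counted.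

On a further pair from this class, carry the difference in the gas phase over unchanged; eight times out of ten the difference in the conductor-like model of acetonitrile lies within 0.5 kcal/mol of that; the lower member stays the lower in 122 of 133 pairs that can be ranked; for a single reaction energy the median shift, 0.1 kcal/mol, is not above the 0.2 kcal/mol by which a difference changes; the accuracy of the continuum model is not what these counts test.

For this pair the rule is off by 0.3 kcal/mol, a miss within the 0.5 kcal/mol that covers eight pairs in ten; the dimethoxymethyl member stays the lower member, in the gas phase and in the conductor-like model of acetonitrile.

How often such an estimate holds was counted on some computed cases of the class; for further cases it may hold less often.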